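Every bond stays in place through this step, and the drawing of the start serves equally for the finish. Case A is `NC(=O)C1(N)CCN(c2ncn[c:10]3c2[n:5][c:1](-[c:11]2[cH:2]ccc[c:6]2[Cl:8])[n:7]3-[c:3]2ccc(Cl)c[cH:9]2)CC1`, a purine whose imidazole ring holds a chlorophenyl group at C1. Case B is `Cc1nnc(-c2c(-c3nnc(C4(C(F)(F)F)CC4)o3)[n:17][n:19](-[c:12]3[c:15](Cl)cc(Cl)c[cH:16]3)[c:18]2-[c:14]2ccc(Cl)cc2)o1`, a pyrazole whose ring nitrogen N19 holds a dichlorophenyl group. In each the step is a turn about the single bond between two aromatic rings, through the point where they lie in one plane. Both drawings put a chlorinated benzene ring on the moving bond, with an azole ring as its partner. They part at the azole end of that bond, a carbon in case A and a nitrogen in case B. More than the nearest groups differs between them. The azole of case A is fused to a pyrimidine ring, which holds a piperidine bearing an amino group and a carboxamide. The pyrazole of case B instead holds a pair of oxadiazole rings, the first with a methyl group and the other with a cyclopropane ring bearing a trifluoromethyl group, and its dichlorophenyl ring has a second chlorine on the far side.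

Energies are electronic, for the gas phase, and a barrier counts from the starting minimum. In place of DFT stands OrbMol v2, a neural network potential whose teacher was ωB97M-V/def2-TZVPD; each barrier comes from one starting conformer only. In each case one way over the top was computed, and others may exist.

The reading of each drawing starts from the atoms that flank the moving bond. Of the four atoms beside the axis of case A, N7 bears an aryl ring, N5 is bare, C6 bears a chlorine and C2 bears a hydrogen. In the flat form of case A N7 lines up with C2, and N5 with C6. The twist about C1-C11 of case A moves from about 65° through 0° at the top to about 65°. The calculation gives a 7.4 kcal/mol barrier for case A. C3···H2 of case A closes to 2.24 Å at the top. N5···Cl8 of case A at 2.87 Å is the closest contact on its side at the top. At the top the torsion N7-C1-C11-C6 of case A comes to 179°. The angle C1-C11-C2 of case A is 120° at the outset, 121° at the top and 119° at the finish. C1-C11 of case A is 1.48 Å at all three points. N7-C3 of case A turns as well on the way. The two minima of case A lie 0.4 kcal/mol apart, too little to call one the lower.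

Case B takes the same inspection. Of the four atoms beside the axis of case B, C15 bears a chlorine, C16 bears a hydrogen, C18 bears an aryl ring and N17 is bare. In the flat form of case B C18 lines up with C16, and N17 with C15. The twist about N19-C12 of case B goes from about 70° at the outset to 2° at the top and to about 75° at the finish. The calculation here gives a 12.4 kcal/mol barrier for case B. C14···H16 of case B at 2.20 Å is the closest contact on its side at the top. The group joined through C18-C14 of case B turns along with it. The second minimum of case B sits 1.4 kcal/mol above the first.

Set side by side, the pair reads plainly. Case A passes over a barrier 5.0 kcal/mol lower than that of case B.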